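Can you take me through this step from its structures, and tell me what to allow for in its barrier?

Look at what sits on the reacting atoms in the drawing: `[H]/N=C/[C:5](N)([OH:4])[CH3:6].O=[C:3]=[NH:2]>>[H]/N=C/[C:5](N)=[O:4].O=[C:3]([NH2:2])[CH3:6]`. A class means here the same pattern of bonds that form, break or change their order, between the same elements; its members are steps of two public data sets, computed anew.

In the left-hand molecule, `[H]/N=C/[C:5]([CH3:6])(N)[OH:4]`, C5 is a saturated carbon with four groups on it: the hydroxyl group made of O4 and H4, the methyl group with its carbon C6, an amino group, and a carbon that carries a double bond to an imine nitrogen. The partner, `[NH:2]=[C:3]=O`, is isocyanic acid. Its C3 stands between two double bonds, one to its oxygen and one to N2, and N2 bears one hydrogen. C3 has no carbon neighbour as drawn.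

Now compare the two sides, starting with the methyl group. C6 is bonded to C5 on the left and to C3 on the right, so C6-C5 breaks and C6-C3 forms, and the methyl group keeps its three hydrogens. H4 changes partner in the same step: H4-O4 breaks and N2-H4 forms. Trace these atoms around: C5, O4, H4, N2, C3, C6, and back to C5. At the saddle point these six reacting atoms form a ring. The amino group and the imine group on C5 keep their bonds as drawn.

Two amides come out. In `[H]/N=C/[C:5](N)=[O:4]`, C5-O4 rises to a double bond, and C5 now bears the carbonyl oxygen, the amino group and the imine carbon. In `[CH3:6][C:3]([NH2:2])=O`, which is acetamide, C3-N2 drops to a single bond, and C3 now bears the methyl group, its oxygen and N2, which holds two hydrogens, the former H4 among them.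

Gas phase, electronic energies, barriers from the separated molecules; the geometries come from B3LYP-D3(BJ)/def2-SVP. At B3LYP/def2-SVP this step's barrier is 58.0 kcal/mol, at B3LYP-D3(BJ)/def2-SVP 51.8 kcal/mol: a move by -6.2 kcal/mol. Among the 130 steps of its class computed alike the median move is -6.7 kcal/mol; between -8.1 kcal/mol and -5.5 kcal/mol lie eight of ten: this step lies inside that span. Add the class's median to a barrier at B3LYP/def2-SVP: in eight of ten or more of these steps the sum lay within 1.4 kcal/mol of the barrier at B3LYP-D3(BJ)/def2-SVP; on a next step of the class allow for as much. On this step itself 58.0 kcal/mol with the median added gives 51.3 kcal/mol, 0.5 kcal/mol from the 51.8 kcal/mol at B3LYP-D3(BJ)/def2-SVP: within that allowance; without the median added the miss is 6.2 kcal/mol; this step is itself among the 130 steps counted.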